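`COC(=O)C[C:5](=[CH2:7])[CH2:1][Se@@:6](C)=[O:4]`

Selenium Se6 carries a methyl group, the oxygen O4 and the methylene carbon C1. Next to C1 stands C5, which holds the terminal methylene C7 by a double bond and also bears a second methylene with the ester group on it. What does the arrow ask of these atoms? The step as drawn is `COC(=O)C[C:5](=[CH2:7])[CH2:1][Se@@:6](C)=[O:4]>>COC(=O)C[C:5]([CH2:7][O:4][Se:6]C)=[CH2:1]`. The C7-O4 bond forms and the C1-Se6 bond breaks. C5-C1 rises to a double bond, C7-C5 drops to a single bond, and Se6-O4 drops to a single bond. Selenium stays bound to O4 and keeps its methyl group. At the transition state the reacting atoms form a ring of five atoms.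

As drawn, from left to right, this step is a [2,3]-sigmatropic rearrangement of an allylic sulfoxide or selenoxide (the Mislow-Evans type).

Two things have to be known now: how high the climb is, and how much the step releases. The forecaster reasoned that O4 was strongly polarised and nucleophilic. It reasoned that the carbon-selenium bond was long and weak. The electrons should then reorganise smoothly, and the barrier should be an easy one to cross. The forecaster argued that a weak carbon-selenium bond and a weak selenium-oxygen double bond would be traded for a strong carbon-oxygen bond. The step should then run moderately downhill.

Those claims need a count with fixed terms: unless something else is named, barriers are counted from the reactant at its lowest located minimum and given in electronic energy, in the gas phase, at ωB97M-V/def2-TZVP//B3LYP-D3(BJ)/def2-SVP. On those terms the calculation finds a barrier of 18.1 kcal/mol at ωB97M-V/def2-TZVP//B3LYP-D3(BJ)/def2-SVP in the gas phase, in electronic energy, above the reactant at its lowest located minimum. The blind forecast of 12.0 kcal/mol for the barrier in electronic energy above the reactant at its lowest located minimum at ωB97M-V/def2-TZVP//B3LYP-D3(BJ)/def2-SVP in the gas phase was 6.1 kcal/mol too low.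

Is one saddle point one number, though? A sceptic asks what happens once the nuclei are allowed to vibrate. The first correction brings a barrier of 17.4 kcal/mol at ωB97M-V/def2-TZVP//B3LYP-D3(BJ)/def2-SVP in the gas phase, in electronic energy with zero-point energy, above the reactant at its lowest located minimum. What is the enthalpy of activation? It is the heat content of the transition state minus that of the reactant, which adds the thermal motion of the molecule and the pressure-volume term to the energy of its vibrational ground state. For this quantity the calculation has a barrier of 17.2 kcal/mol at ωB97M-V/def2-TZVP//B3LYP-D3(BJ)/def2-SVP in the gas phase, in enthalpy, above the reactant at its lowest located minimum.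

What remains to be asked about free energy? The plain harmonic treatment comes to a barrier of 17.7 kcal/mol at ωB97M-V/def2-TZVP//B3LYP-D3(BJ)/def2-SVP in the gas phase, in free energy (harmonic, 1 atm), above the reactant at its lowest located minimum. Do the soft vibrations need separate care? Handling them by Grimme's scheme yields a barrier of 17.5 kcal/mol at ωB97M-V/def2-TZVP//B3LYP-D3(BJ)/def2-SVP in the gas phase, in free energy (low modes after Grimme, 1 atm), above the reactant at its lowest located minimum. And the standard state? The harmonic figure for the molar state is a barrier of 17.7 kcal/mol at ωB97M-V/def2-TZVP//B3LYP-D3(BJ)/def2-SVP in the gas phase, in free energy (harmonic, 1 M), above the reactant at its lowest located minimum. With Grimme's scheme the molar state comes to a barrier of 17.5 kcal/mol at ωB97M-V/def2-TZVP//B3LYP-D3(BJ)/def2-SVP in the gas phase, in free energy (low modes after Grimme, 1 M), above the reactant at its lowest located minimum.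

Where does the step lead, and does the answer depend on how it is counted? The path shows a reaction energy of -16.0 kcal/mol at B3LYP-D3(BJ)/def2-SVP in the gas phase, in electronic energy, between the minima at the two ends of the path. The step carries a reaction energy of -13.1 kcal/mol at ωB97M-V/def2-TZVP//B3LYP-D3(BJ)/def2-SVP in the gas phase, in electronic energy, between the minima at the two ends of the path. The two species show a reaction energy of -13.1 kcal/mol at ωB97M-V/def2-TZVP//B3LYP-D3(BJ)/def2-SVP in the gas phase, in electronic energy, between the reactant and the product, each at its lowest located minimum. The blind forecast of -12.0 kcal/mol for the reaction energy in electronic energy between the reactant and the product, each at its lowest located minimum at ωB97M-V/def2-TZVP//B3LYP-D3(BJ)/def2-SVP in the gas phase was 1.1 kcal/mol too high, which counts as a hit.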